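Describe the course of the reaction `C[N:4]=[N+:1]=[N-:3].COc1ccc(S(=O)(=O)[C:7]#[N:5])cc1>>COc1ccc(S(=O)(=O)[c:7]2[n:4](C)[n:1][n:3][n:5]2)cc1` from the two reactants to the ring, and state where its transition state lies and how high its barrier stands.

At the reactant end of the path stand two molecules. One is `C[N:4]=[N+:1]=[N-:3]`, a chain of three nitrogen atoms: N4 carries the methyl group, N1 in the middle bears the formal positive charge, and N3 at the other end bears the formal negative charge. The other is `COc1ccc(S(=O)(=O)[C:7]#[N:5])cc1`. In its cyano group C7 is joined to sulfur and triple-bonded to N5, and the sulfur also carries two oxygen atoms and a benzene ring with a methoxy group.

As drawn, from left to right, this step is a 1,3-dipolar cycloaddition of an organic azide to a cyano group.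

On the product side stands `COc1ccc(S(=O)(=O)[c:7]2[n:4](C)[n:1][n:3][n:5]2)cc1`. There the atoms C7, N4, N1, N3 and N5 make up a ring of five atoms, in that sequence, with the sulfonyl group on C7 and the methyl group on N4. Two bonds form in this step: N4-C7 joins the methyl-bearing nitrogen to the cyano carbon, and N3-N5 joins the other end of the azide to the cyano nitrogen. Nothing leaves, and every atom of both reactants stays in the one molecule.

Two conventions apply to everything that comes next. Throughout, unless the sentence names something else, read every energy as electronic energy at B3LYP-D3(BJ)/def2-SVP in the gas phase and every barrier as measured from the complex of the two partners. Here, by bond order is meant the Wiberg bond order in the IAO basis, by charge the IAO charge. The path has a single stage.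

The pairs to watch along this path are N4 with C7 and N3 with N5, the atoms of the two new bonds. At 1% of the stretch of the path in which the bonds change, the electronic energy at B3LYP-D3(BJ)/def2-SVP in the gas phase is 7.7 kcal/mol above the complex of the two partners, with N4-C7 at 2.31 Å (bond order 0.11), N3-N5 at 2.69 Å (0.04).

Where does the transition state lie? The transition state is reached at 39% of the stretch of the path in which the bonds change. At that point the reacting atoms form a ring of five atoms.

How far have the two forming bonds come there, counted by bond order? The two forming bonds have made 27% of their change in bond order at the transition state, on average: by that measure (under 40% early, over 60% late) it is early; where it lies on the way, in per cent of the stretch, is another measure.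

How high is the barrier to this transition state? The climb comes out as a 16.3 kcal/mol barrier above the complex of the two partners, in electronic energy at B3LYP-D3(BJ)/def2-SVP in the gas phase, beside a 20.8 kcal/mol barrier above the complex of the two partners, in electronic energy at ωB97M-V/def2-TZVP//B3LYP-D3(BJ)/def2-SVP in the gas phase.

Look again at N4-C7 and N3-N5, now inside the ring. At 99% of the stretch of the path in which the bonds change, the electronic energy at B3LYP-D3(BJ)/def2-SVP in the gas phase is 27.5 kcal/mol below the complex of the two partners, with N4-C7 at 1.37 Å (bond order 1.22), N3-N5 at 1.44 Å (1.20). The path goes on beyond the point at 99% of that stretch: the energy there is still 6.6 kcal/mol above the minimum at the product end of the path. The calculation gives a reaction energy of -34.1 kcal/mol between the minima at the two ends of the path, in electronic energy at B3LYP-D3(BJ)/def2-SVP in the gas phase.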